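The isopropoxy member: `CC(C)O[C:7]1=[C:6](C(F)(F)F)[C@H:2]2CC[C@@H:3]1[C:1]2=[O:5]>>CC(C)O[C:7]1=[CH:3]CC[CH:2]=[C:6]1C(F)(F)F.[C-:1]#[O+:5]`

The propyl member: `CCC[C:7]1=[C:6](C(F)(F)F)[C@H:2]2CC[C@@H:3]1[C:1]2=[O:5]>>CCC[C:7]1=[CH:3]CC[CH:2]=[C:6]1C(F)(F)F.[C-:1]#[O+:5]`

Taken from left to right as drawn, the one reaction is a cheletropic loss of carbon monoxide from a cyclic ketone to a diene and so is the other.

The isopropoxy member and the propyl member share one frame: each starts from a bridged bicyclic ketone and each ends as a six-membered carbon ring with two double bonds, plus one molecule of carbon monoxide. The left-hand side of each reaction holds a single molecule. Its bridgehead atoms are C2 and C3, and the carbonyl carbon C1, which carries O5, is bonded to both of them. C2 is bonded to C6 and C3 to C7, while C6 and C7 are joined by a double bond. C6 carries the trifluoromethyl group. The right-hand side holds two molecules, the diene and carbon monoxide.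

Two bonds break: C2-C1 and C3-C1. C1 and O5 make up the carbon monoxide, and C1-O5, a double bond in the ketone, is a triple bond there. C2-C6 rises to a double bond, C7-C3 rises to a double bond, and C6-C7 drops to a single bond.

The one group that is changed stands on C7. The isopropoxy member has an isopropoxy group there, bonded through its oxygen, and the propyl member has a propyl group, bonded through its end carbon. On both sides of each reaction, the group sits directly on C7, an atom whose bonds change.

The level B3LYP-D3(BJ)/def2-SVP and the gas phase are common to the four reaction energies; either member's reaction energy is a difference between the separate, relaxed molecules of the two sides: right-hand side less left-hand side; structures are not part of the comparison: reactants and products are those of B3LYP-D3(BJ)/def2-SVP, and so are the harmonic frequencies; lower means more negative or less positive, and a lower member is named only where the two differ by more than 1.0 kcal/mol; each free energy is that of ideal gases at 1 atm and 298.15 K; two product molecules have more free motion than the one reactant had, and only the free energy counts that gain of entropy.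

For the reaction energy in electronic energy the calculation returns 11.2 kcal/mol for the isopropoxy member and 12.3 kcal/mol for the propyl member: a difference of 1.1 kcal/mol, and the isopropoxy member lies lower.

The reaction energies in free energy are -3.7 kcal/mol (the isopropoxy member) and -1.8 kcal/mol (the propyl member); the two differ by 1.9 kcal/mol, with the isopropoxy member the lower.

On paper, the propyl member's reaction forwards and the isopropoxy member's backwards add up to an exchange, whose energy is the propyl member's reaction energy less the isopropoxy member's.

The step from electronic energy to free energy changes the reaction energy of the isopropoxy member by -14.9 kcal/mol and that of the propyl member by -14.1 kcal/mol; the difference was +1.1 kcal/mol and becomes +1.9 kcal/mol: a change of 0.8 kcal/mol.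

The count for this class covers 320 pairs built from 264 reactions: one reaction energy shifts by 14.8 kcal/mol and a pair's difference by 0.3 kcal/mol (median sizes); in eight pairs out of ten the difference changes by 0.7 kcal/mol at most; ranking is possible in electronic energy for 192 pairs: in free energy the ranking comes out the same in 163, opposite in none, too close to call in 29; that count includes this pair.

If the pair is a new one of this class, the difference in electronic energy is kept as the estimate in free energy, with 0.7 kcal/mol either way covering eight cases out of ten; the lower member stays the lower in 163 of 192 pairs that can be ranked; the 0.3 kcal/mol of a difference compares with 14.8 kcal/mol for a reaction energy on its own: at least double; whether the harmonic treatment is right in itself, these counts do not say.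

For this pair the rule is off by 0.8 kcal/mol, a miss outside the 0.7 kcal/mol that covers eight pairs in ten; the ranking is the same both times: the isopropoxy member lies lower in electronic energy and in free energy.

How often such an estimate holds was counted on some computed cases of the class; for further cases it may hold less often.

On the same geometries the more reliable ωB97M-V/def2-TZVP gives electronic reaction energies of +6.3 kcal/mol for the isopropoxy member and +8.9 kcal/mol for the propyl member.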